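`CCC(=O)c1cccc[c:1]1[O:7][C:4](C)=[S:3]`

The bond to be made is C1-S3 and the bond to be broken is C1-O7, as the reaction `CCC(=O)c1cccc[c:1]1[O:7][C:4](C)=[S:3]>>CCC(=O)c1cccc[c:1]1[S:3][C:4](C)=[O:7]` draws them. The step drawn here, read from left to right, is a 1,3 shift of an aryl group from oxygen to sulfur in O-aryl thiono compounds. On the left stands a thiono ester of acetic acid: C4 carries a methyl group, a double bond to the terminal atom S3 and a single bond to O7, and O7 links C4 to a benzene ring at C1. On the right stands the isomeric thiol ester of acetic acid, in which S3 links C4 to the ring at C1 and O7 is the terminal carbonyl oxygen on C4. In the same step, O7-C4 rises to a double bond and C4-S3 drops to a single bond. C1 is a ring carbon that bears no hydrogen; one of its two ring neighbours carries a propanoyl group, a ketone with its carbonyl carbon attached directly to the ring and an ethyl group on that carbon, and the other ring neighbour carries a hydrogen. The ring has no further substituent. Reactant and product are neutral molecules, and neither drawing shows a formal charge. Electronic energies in the gas phase are used throughout; a reaction energy is the difference between the reactant and the product, each at its lowest located minimum; both levels are run on one set of geometries, from B3LYP-D3(BJ)/def2-SVP. The reaction energy of this step is -9.5 kcal/mol at B3LYP-D3(BJ)/def2-SVP, -12.7 kcal/mol at B3LYP-D3(BJ)/def2-TZVP: the reaction energy shifts by -3.2 kcal/mol. In this class, with 253 steps counted, the shift has a median of -2.4 kcal/mol, eight of ten from -2.9 kcal/mol to -2.2 kcal/mol; this step, one of those counted, lies under that span. For a further step of this class, its reaction energy at B3LYP-D3(BJ)/def2-SVP less 2.4 kcal/mol stands for the one at B3LYP-D3(BJ)/def2-TZVP; 0.5 kcal/mol is the margin, that span's farthest reach from its median; the margin tells how well the one level can stand in for the other in this class, not how accurate either is. This step by the rule: -9.5 kcal/mol less 2.4 kcal/mol comes to -11.9 kcal/mol, against -12.7 kcal/mol at B3LYP-D3(BJ)/def2-TZVP, a gap of 0.8 kcal/mol, outside the margin; without the median shift the two values lie 3.2 kcal/mol apart.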